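`C[C@@:7]1([CH:1]=O)[CH:4]=[CH:8][CH:5]=[C:3]1C1CCCC1>>C[C:7]1=[C:3](C2CCCC2)[CH:5]=[CH:8][C@H:4]1[CH:1]=O`

`C[C@:7]1([CH:1]=O)[CH:4]=[CH:8][CH:5]=[C:3]1c1ccccc1Cl>>C[C:7]1=[C:3](c2ccccc2Cl)[CH:5]=[CH:8][C@@H:4]1[CH:1]=O`

Read from left to right, both reactions drawn here are of one class: each is a [1,5]-sigmatropic shift of an acyl group around a cyclopentadiene ring.

One change separates the two structures: the group on C3 is a saturated five-membered carbon ring in the cyclopentyl member and a benzene ring with a chlorine on the carbon beside the point of attachment in the 2-chlorophenyl member. The rest of the drawing is shared. Each reactant is a cyclopentadiene whose five ring carbons run C7, C4, C8, C5, C3 around the ring. C7 is the saturated ring carbon and the stereocentre, and it bears a methyl group and a formyl group, whose carbon is C1. The ring double bonds are C4-C8 and C5-C3.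

For both members, C1-C4 forms and C1-C7 breaks: the formyl group moves from C7 to its ring neighbour C4. In the same step, C7-C3 rises to a double bond, C8-C5 rises to a double bond, C4-C8 drops to a single bond and C5-C3 drops to a single bond.

The changed group sits on C3, next to C7, the atom that loses its bond to C1. C3 itself makes and breaks no bond, and C7 lies between it and C4.

Each product is again a cyclopentadiene. Its saturated ring carbon and stereocentre is now C4, which bears a hydrogen and the formyl group, while C7 keeps the methyl group and C3 keeps the cyclopentyl or 2-chlorophenyl group.

Every barrier below is an electronic energy at B3LYP-D3(BJ)/def2-SVP; either member's barrier starts from the reactant at its lowest located minimum; the energies in both media rest on the geometries optimised in the gas phase; gaps of 1.0 kcal/mol or less are left uncalled.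

The barriers in the gas phase are 15.0 kcal/mol for the cyclopentyl member and 13.3 kcal/mol for the 2-chlorophenyl member; the gap is 1.7 kcal/mol, and the lower barrier is the 2-chlorophenyl member's.

In a conductor-like polarizable continuum model of acetonitrile, the cyclopentyl member has a barrier of 15.1 kcal/mol and the 2-chlorophenyl member one of 13.5 kcal/mol; the 2-chlorophenyl member's is the lower by 1.6 kcal/mol.

The barriers move by +0.1 kcal/mol for the cyclopentyl member and by +0.2 kcal/mol for the 2-chlorophenyl member between the gas phase and the conductor-like model of acetonitrile; taken as the 2-chlorophenyl member's barrier less the cyclopentyl member's, the gap is -1.7 kcal/mol in the gas phase and -1.6 kcal/mol in the conductor-like model of acetonitrile, a move of 0.1 kcal/mol.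

For the 119 pairs counted in this class, which 98 reactions make up, a barrier's move has a median size of 0.4 kcal/mol, a gap's move one of 0.3 kcal/mol, and eight of ten gaps move by no more than 0.7 kcal/mol; of the 33 pairs with a called gap in the gas phase the order is the same in the conductor-like model of acetonitrile for 28, the other way round for none and too close to call for 5; this pair is among those counted.

Turning to a further pair of the class, the gap in the conductor-like model of acetonitrile is usually found within 0.7 kcal/mol of the gap in the gas phase; a barrier by itself moves by 0.4 kcal/mol in the median, more than a gap (0.3 kcal/mol) but less than twice as far; none of these numbers says how accurate the continuum model is.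

The gap of this pair moves by 0.1 kcal/mol, which lies within the 0.7 kcal/mol that covers eight cases of ten; and the order stands: the lower barrier is the 2-chlorophenyl member's in the gas phase and in the conductor-like model of acetonitrile.

How often such an estimate holds was counted on some computed cases of the class; for further cases it may hold less often.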